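`C[C@@H:5]([CH:6]=O)[C@H:1](N)[CH2:8]N`

Let us start with what is on the board. C5 carries a methyl group and a formyl group, whose carbon is C6. Its neighbour C1 carries an amino group and an aminomethyl group, whose carbon is C8. The reaction as drawn is `C[C@@H:5]([CH:6]=O)[C@H:1](N)[CH2:8]N>>C[C@H:5]([CH2:8]N)[C@@H:1](N)[CH:6]=O`. Reading the two sides against each other, we see the formyl group move from C5 to C1 and the aminomethyl group move from C1 to C5. C1-C6 and C5-C8 form, while C1-C8 and C5-C6 break. The reacting atoms make a ring of four atoms at the transition state.

What should we make of this from the structures alone? The forecaster reasoned that C6 would bridge C5 and C1 first, since a carbonyl carbon could take up electron density in the bridge. The aminomethyl group was thought to have no such help, and its hop should be the costly part. The forecaster expected C1-C8 to loosen while that bridge grew, and C5-C8 should form last. The path should show two recognisable stages through one saddle. The forecaster reasoned that a symmetric swap of two substituents should put the transition state midway, central between the two ends. The forecaster judged shifts between saturated carbons to be costly, and it guessed a barrier to match.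

Now we follow the path itself. As we go, energies are given in electronic energy at B3LYP-D3(BJ)/def2-SVP in the gas phase, unless something else is named, and a barrier is counted from the minimum at the reactant end of the path. Throughout, charges are IAO charges and bond orders are Wiberg bond orders in the IAO basis.

We keep our eyes on C1, where C1-C6 and C1-C8 meet. At 26% of the stretch of the path in which the bonds change the electronic energy at B3LYP-D3(BJ)/def2-SVP in the gas phase is 82.5 kcal/mol above the minimum at the reactant end of the path, with C1-C6 at 1.82 Å (bond order 0.40), C5-C8 at 2.39 Å (0.08), C1-C8 at 2.12 Å (0.55), C5-C6 at 1.46 Å (1.01).

Where does the transition state lie? The transition state comes at 44% of the stretch of the path in which the bonds change. The blind forecast that the transition state would be central holds: judged by how far the bond changes have come at the transition state, 45% on average (under 40% early, over 60% late), the transition state is central; the per cent of the stretch says where it lies on the way, which is another measure.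

How high is the climb? For the climb we find a barrier in electronic energy above the minimum at the reactant end of the path at ωB97M-V/def2-TZVP//B3LYP-D3(BJ)/def2-SVP in the gas phase that comes to 98.7 kcal/mol. Right beside it stands a barrier in electronic energy above the minimum at the reactant end of the path at B3LYP-D3(BJ)/def2-SVP in the gas phase that comes to 94.1 kcal/mol. The blind forecast of 60.0 kcal/mol for the barrier in electronic energy above the minimum at the reactant end of the path at B3LYP-D3(BJ)/def2-SVP in the gas phase was 34.1 kcal/mol too low.

In what order do C1-C8 and C5-C8 change? The blind forecast that C1-C8 would change before C5-C8 along the path holds: along the path C1-C8 changes before C5-C8. For these two bonds on the stretch, C1-C8 reaches half of its change at 31% of the stretch of the path in which the bonds change, and C5-C8 reaches half of its change at 60% of that stretch.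

Do the bonds change together or one after the other? The blind forecast that the path would run in two stages does not hold: along the path the bonds change in one stage.

Now we turn to C5, where C5-C6 and C5-C8 meet. At 50% of the stretch of the path in which the bonds change the electronic energy at B3LYP-D3(BJ)/def2-SVP in the gas phase is 93.0 kcal/mol above the minimum at the reactant end of the path, with C1-C6 at 1.58 Å (bond order 0.80), C5-C8 at 2.29 Å (0.35), C1-C8 at 2.37 Å (0.19), C5-C6 at 1.54 Å (0.85). The point at 50% of that stretch is not the path's end: its energy stands 96.3 kcal/mol above the minimum at the product end of the path. The calculation gives a -3.3 kcal/mol reaction energy in electronic energy between the minima at the two ends of the path at B3LYP-D3(BJ)/def2-SVP in the gas phase.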